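`O=c1o[cH:4][cH:8][cH:5][cH:6]1.CC(C)(C)[C:2]#[CH:3]>>CC(C)(C)[C:2]1=[CH:3][C@H:6]2C(=O)O[C@@H:4]1[CH:8]=[CH:5]2`

`O=c1o[cH:4][cH:8][cH:5][cH:6]1.[CH:3]#[CH:2]>>O=C1O[C@H:4]2[CH:8]=[CH:5][C@@H:6]1[CH:3]=[CH:2]2`

Each of the two reactions drawn here, read from left to right, is a Diels-Alder reaction of a 2-pyrone with an alkyne.

One change separates the two: C2 of the alkyne carries a tert-butyl group in the tert-butyl member and a hydrogen atom in the hydrogen member. The group sits directly on a reacting atom, as C2 gains a bond. Everything else is shared. C3, the other alkyne carbon, bears a hydrogen in both members. The partner is the same pyrone ring in both. Going round from the ring oxygen: C4, C8, C5, C6, then the carbonyl carbon, which closes back onto that oxygen. Its double bonds are drawn at C8-C4 and C6-C5, with C5-C8 single between them.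

Two bonds form in each reaction: C6-C3 and C4-C2. Nothing breaks as drawn. C8-C4 and C6-C5 each drop to a single bond, C5-C8 rises to a double bond, and the C3-C2 triple bond ends up as a double bond. The products are bridged bicyclic lactones. C4 and C6 are the bridgeheads, joined by three two-atom bridges: C2 and C3, C8 and C5, and the ring oxygen with the carbonyl carbon. The tert-butyl group stays on C2, next to bridgehead C4.

A barrier means, for both members, the height above the separated molecules; all barriers here come from one level, B3LYP-D3(BJ)/def2-SVP, in the gas phase; which barrier is the lower is said only for gaps over 1.0 kcal/mol; both kinds of energy are computed on one set of geometries, optimised at B3LYP-D3(BJ)/def2-SVP, with the harmonic frequencies from there; for the free energies every molecule counts as an ideal gas at 1 atm and 298.15 K; at the saddle point the two molecules move as one: of two molecules' translation and rotation only one molecule's is left, and the free energy counts that loss where the electronic energy does not.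

The barriers in electronic energy are 20.2 kcal/mol for the tert-butyl member and 19.6 kcal/mol for the hydrogen member, a gap of 0.6 kcal/mol: too close to call.

For the tert-butyl member the barrier in free energy is 33.5 kcal/mol, for the hydrogen member it is 31.1 kcal/mol: the two lie 2.4 kcal/mol apart, and the hydrogen member has the lower barrier.

With the change of the kind of energy the tert-butyl member's barrier moves by +13.3 kcal/mol and the hydrogen member's by +11.5 kcal/mol; taken as the hydrogen member's barrier less the tert-butyl member's, the gap is -0.6 kcal/mol in electronic energy and -2.4 kcal/mol in free energy, a move of 1.8 kcal/mol.

With 533 pairs of 315 reactions of this class counted, a gap moves by 0.6 kcal/mol in the median where a barrier moves by 13.3 kcal/mol (sizes alone), and by 1.9 kcal/mol or less in eight pairs of ten; 344 of the pairs have a gap that is called in electronic energy: in free energy the order is kept in 265 of these, turned round in 4 and too close to call in 75; this pair is among those counted.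

If a further pair of this class is in question, the gap in electronic energy stands for the gap in free energy, give or take 1.9 kcal/mol in eight cases of ten; a barrier by itself moves by 13.3 kcal/mol in the median, at least twice as far as a gap (0.6 kcal/mol); the 1.9 kcal/mol comes from the spread of the gaps' moves and says nothing of the error of the harmonic treatment.

The gap of this pair moves by 1.8 kcal/mol, which lies within the 1.9 kcal/mol that covers eight cases of ten; in electronic energy the two are too close to call; in free energy the hydrogen member has the lower barrier.

How often such an estimate holds was counted on some computed cases of the class; for further cases it may hold less often.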